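Which bonds have to be made and broken in `CCOC(=O)[CH2:4][C:8](C)(C)[Se@:9](C)=[O:6]>>CCOC(=O)[CH:4]=[C:8](C)C.C[Se:9][OH:6]`? As drawn, from left to right, this step is a selenoxide syn elimination. Read the labels across the arrow and you find three changes: H4-O6 forms, H4-C4 breaks and C8-Se9 breaks. What do you start from? One molecule, an ethyl ester with a selenoxide further along its chain. C4 is the methylene carbon next to the ester carbonyl, and H4 is one of its two hydrogens. C4 is joined to C8, a tertiary carbon that bears two methyl groups and Se9. Se9 bears a methyl group and O6, is drawn as a stereocentre, and has its link to O6 drawn as a double bond. What do you have on the product side? Two molecules. The first is an unsaturated ethyl ester, in which C4-C8 rises to a double bond, and C8 now has no selenium on it. The second is methaneselenenic acid, where O6 carries the new bond to the former H4 and its link to Se9 is drawn as a single bond. Both reaction energies are taken between the separate, relaxed molecules of the two sides, the reactant side's energy being taken off the product side's; energies, geometries and harmonic frequencies alike come from B3LYP-D3(BJ)/def2-SVP, gas phase; in this class one molecule becomes two. The electronic reaction energy of this step, -1.1 kcal/mol, becomes -3.2 kcal/mol with zero-point energy: the correction amounts to -2.1 kcal/mol. Every vibration keeps some energy even at absolute zero, its zero-point energy; two molecules made from one have fewer vibrations together than the one had. Over 8,144 computed steps of every class in which one molecule becomes two (up to 24 non-hydrogen atoms), the median correction is -3.8 kcal/mol, four in five from -5.0 kcal/mol to -2.4 kcal/mol; so a step of no known class is estimated by its electronic reaction energy less 3.8 kcal/mol, with 1.4 kcal/mol as the margin. Narrowed to this class (106 counted steps) the median correction is -2.3 kcal/mol and four in five fall between -2.7 kcal/mol and -1.9 kcal/mol; this step lies inside that range. On a further step of the class the estimate of the reaction energy with zero-point energy is its electronic reaction energy less 2.3 kcal/mol, give or take 0.4 kcal/mol, that range's farthest reach from its median; the two margins come from how far the corrections scatter; the error of the level itself is in neither. For this step the count of molecules alone leads to -4.9 kcal/mol, the calculation to -3.2 kcal/mol: a gap of 1.7 kcal/mol, outside the count's margin of 1.4 kcal/mol. The class's rule, worked likewise: -1.1 kcal/mol less 2.3 kcal/mol gives -3.4 kcal/mol, 0.2 kcal/mol from the computed -3.2 kcal/mol, inside the class's margin of 0.4 kcal/mol; here the class's rule comes nearer.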